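Question: in the step `COC(=O)c1ccc(-[c:11]2[n:2][n:10][cH:3][n:5][n:7]2)cc1.[CH:6]#[CH:8]>>COC(=O)c1ccc([C@:11]23[N:2]=[N:10][C@H:3]([N:5]=[N:7]2)[CH:8]=[CH:6]3)cc1`, which bonds are new on the product side, which are gone, and what reaction energy belongs to it?

Answer: on the left, C11 of the six-membered ring of `COC(=O)c1ccc(-[c:11]2[n:2][n:10][cH:3][n:5][n:7]2)cc1` bears a benzene ring with a methyl ester group in the para position, while C3, across that ring from C11, bears a hydrogen atom. The second molecule, `[CH:6]#[CH:8]`, is acetylene, with one hydrogen atom on C6 and one on C8. As drawn, from left to right, this step is a Diels-Alder reaction of an azine with an alkyne.

The six-membered ring holds four nitrogen atoms in two adjacent pairs, N2 with N10 and N5 with N7, and C11 and C3 are its two carbon atoms. Two molecules stand on the left, and the right side is the single molecule `COC(=O)c1ccc([C@:11]23[CH:6]=[CH:8][C@H:3]([N:10]=[N:2]2)[N:5]=[N:7]3)cc1`. Two bonds form: C11-C6 is a new bond, and C3-C8 is a new bond. No bond between labelled atoms is lost outright; the changes among the remaining bonds are changes of drawn order. C6-C8 is a triple bond on the left and a double bond on the right. C11-N2, C11-N7, N10-C3 and N5-C3 each drop to a single bond. N2-N10 and N7-N5 each rise to a double bond. On the right, C11 and C3 are the two bridgehead atoms of a bicycle, and each of its three bridges is two atoms long: N2-N10, N7-N5 and C6-C8.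

Throughout this class two molecules become one; each reaction energy is the difference between the separate, relaxed molecules of the two sides: what the product side has, less what the reactant side has; the geometries, the harmonic frequencies and the energies all come from one level, B3LYP-D3(BJ)/def2-SVP in the gas phase. For this step the calculation gives a reaction energy of -37.4 kcal/mol in electronic energy and of -33.9 kcal/mol with zero-point energy: its correction is +3.5 kcal/mol. Zero-point energy is what vibrations hold even at absolute zero, and the correction is its change from the reactant side to the product side; one molecule made from two has more vibrations than the two had together. Leaving the class aside and counting all 30,156 computed steps in which two molecules become one, none larger than 28 non-hydrogen atoms, the median correction is +4.5 kcal/mol, four in five from +3.4 kcal/mol to +5.6 kcal/mol; so the rule by the count of molecules reads, for a step of no known class: its electronic reaction energy plus 4.5 kcal/mol, with 1.1 kcal/mol as the margin. That margin comes from the classes counted, most of them cycloadditions, and holds less often outside them. For the 182 steps counted in this class alone the correction has a median of +3.5 kcal/mol and spans +3.0 kcal/mol to +3.9 kcal/mol in four cases of five; the step told here stands inside that range. With the class known, add 3.5 kcal/mol to a further step's electronic reaction energy to get the one with zero-point energy, with a margin of 0.5 kcal/mol (how far that range reaches from its median: at least four in five of the counted steps stay within that margin); a margin here is on the correction alone, not on the reaction energy's own accuracy. Here the rule by the count of molecules yields -32.9 kcal/mol and the calculation -33.9 kcal/mol: a gap of 1.0 kcal/mol, inside that rule's margin of 1.1 kcal/mol. The class's rule on this step: -37.4 kcal/mol plus 3.5 kcal/mol gives -33.9 kcal/mol, which is the computed value to the tenth; of the two the class's rule lands nearer.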